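`CCC(=O)[C:8]1=[CH:1]CCC[C@H:3]1[N:9]=[N+:2]=[N-:7]`

Begin at the reactant end of the path, with a six-membered carbocycle that holds one ring double bond and one azide. The azide is attached to C3 through N9; N2 is the central nitrogen of the chain and N7 its terminal one. C3 is bonded to C8, C8 carries the propanoyl group, a ketone, and C8 is double-bonded to C1, which bears one hydrogen. Three methylene groups link C1 back to C3 and close the ring. The step as drawn is `CCC(=O)[C:8]1=[CH:1]CCC[C@H:3]1[N:9]=[N+:2]=[N-:7]>>CCC(=O)[C:8]1=[CH:3]CCC[C@@H:1]1[N:7]=[N+:2]=[N-:9]`.

The step drawn here, read from left to right, is a [3,3]-sigmatropic shift of an allylic azide (Winstein rearrangement). The two sides of this step are mirror images of one molecule, which a drawing without stereo marks does not show: the step is degenerate.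

On the right-hand side of the drawing, N7 is bonded to C1 and N9 stands free of C3. So N7-C1 forms and N9-C3 breaks, while C8-C1 drops to a single bond and C3-C8 rises to a double bond. The azide now sits on C1, attached through the nitrogen that was terminal on the left, and the propanoyl group stays on C8. What is open is the path between these two drawings.

To follow it in numbers, two conventions come in. For the energies, unless something else is named, an energy here is an electronic energy at B3LYP-D3(BJ)/def2-SVP in the gas phase, and a barrier is counted from the minimum at the reactant end of the path. For the bonds, the charges are IAO charges and the bond orders are of Wiberg's kind, in the IAO basis.

Where on the way between the two drawings does the transition state lie? The transition state lies at 49% of the stretch of the path in which the bonds change. Look there at N7-C1 and N9-C3, the two bonds at the ends of the azide: at 49% of the stretch of the path in which the bonds change the electronic energy at B3LYP-D3(BJ)/def2-SVP in the gas phase is 23.8 kcal/mol above the minimum at the reactant end of the path, with N7-C1 at 2.16 Å (bond order 0.32), N9-C3 at 2.16 Å (0.32).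

How far have the bond changes come at that saddle point, judged over all of them? Judged by how far the bond changes have come at the transition state, 50% on average (under 40% early, over 60% late), the transition state is central; the per cent of the stretch says where it lies on the way, which is another measure.

Which of N7-C1 and N9-C3 is further along at the transition state? At the transition state, N9-C3 is further along than N7-C1.

How high is the pass? The climb comes to a 23.8 kcal/mol barrier in electronic energy above the minimum at the reactant end of the path at B3LYP-D3(BJ)/def2-SVP in the gas phase. Beside it stands a 25.8 kcal/mol barrier in electronic energy above the minimum at the reactant end of the path at ωB97M-V/def2-TZVP//B3LYP-D3(BJ)/def2-SVP in the gas phase.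

Do N9-C3 and N7-C1 change together or one after the other? Along the path N9-C3 changes before N7-C1. N9-C3 reaches half of its change at 37% of the stretch of the path in which the bonds change, and N7-C1 reaches half of its change at 62% of that stretch. Along the path the bonds change in one stage.

The atoms to watch now are N7 on C1 and N9 on C3: at 98% of the stretch of the path in which the bonds change the electronic energy at B3LYP-D3(BJ)/def2-SVP in the gas phase is 8.3 kcal/mol above the minimum at the reactant end of the path, with N7-C1 at 1.55 Å (bond order 0.85), N9-C3 at 2.71 Å (0.03). The point at 98% of that stretch is not the path's end: its energy stands 9.2 kcal/mol above the minimum at the product end of the path. The calculation gives a -0.9 kcal/mol reaction energy in electronic energy between the minima at the two ends of the path at B3LYP-D3(BJ)/def2-SVP in the gas phase.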